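Question: for the step `O1[C@H]2[CH2:7][C@H:5]2[C@H:8]1[C:4]#[N:1]>>O(C1[CH:7]=[CH:5]1)[CH:8]=[C:4]=[NH:1]`, which bonds change, and what barrier does each level of theory assign to the saddle point?

Answer. One new bond is needed: N1-H7 forms. Two bonds must go: C7-H7 breaks, and C8-C5 breaks. The drawn structures show the remaining changes. C7-C5 rises to a double bond, C4-C8 rises to a double bond, and the triple bond N1-C4 is drawn as a double bond in the product.

The reactant `[N:1]#[C:4][C@H:8]1O[C@H]2[CH2:7][C@H:5]21` is a bicycle. A three-membered carbon ring shares one edge with a four-membered ring that holds the oxygen, and the cyano group stands on C8. H7 sits on C7, the methylene carbon of the small ring. C7 is joined to C5, C5 to C8, C8 to C4, and C4 to N1. The hydrogen travels from one end of this chain to the other, so the four-membered ring opens and the three-membered ring keeps its atoms. The product `[NH:1]=[C:4]=[CH:8]OC1[CH:7]=[CH:5]1` carries an ether oxygen between the unsaturated three-membered ring and a chain in which C8, C4 and N1 are linked by two double bonds, with H7 on nitrogen. At the saddle point the reacting atoms H7, C7, C5, C8, C4 and N1 form a ring of six atoms.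

How high is the saddle point above the reactant, and how does the number depend on the level chosen? A convention comes before any energy: the level is B3LYP-D3(BJ)/def2-SVP in the gas phase and the energies are given in electronic energy, unless something else is named; a barrier is counted from the minimum at the reactant end of the path. All geometries, the saddle point and the minima on both sides, were optimised at that level; every other level is a single point on them.

At the geometry's own level the step has a barrier of 74.9 kcal/mol in electronic energy above the minimum at the reactant end of the path at B3LYP-D3(BJ)/def2-SVP in the gas phase. The product end of the path is reached with a 40.1 kcal/mol reaction energy in electronic energy between the minima at the two ends of the path at B3LYP-D3(BJ)/def2-SVP in the gas phase.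

Next in turn, the single points yield a barrier of 82.8 kcal/mol in electronic energy above the minimum at the reactant end of the path at M06-2X/def2-TZVP//B3LYP-D3(BJ)/def2-SVP in the gas phase. Set against the geometry's own level, in electronic energy in the gas phase, the change from B3LYP-D3(BJ)/def2-SVP to M06-2X/def2-TZVP//B3LYP-D3(BJ)/def2-SVP raises the barrier, counted from the minimum at the reactant end of the path, by 7.9 kcal/mol. The two ends of the path are separated by a 43.5 kcal/mol reaction energy in electronic energy between the minima at the two ends of the path at M06-2X/def2-TZVP//B3LYP-D3(BJ)/def2-SVP in the gas phase.

The third level assigns the step a barrier of 84.3 kcal/mol in electronic energy above the minimum at the reactant end of the path at ωB97M-V/def2-TZVP//B3LYP-D3(BJ)/def2-SVP in the gas phase. Its companion value is a 46.6 kcal/mol reaction energy in electronic energy between the minima at the two ends of the path at ωB97M-V/def2-TZVP//B3LYP-D3(BJ)/def2-SVP in the gas phase. As for the shift, in electronic energy in the gas phase, the change from B3LYP-D3(BJ)/def2-SVP to ωB97M-V/def2-TZVP//B3LYP-D3(BJ)/def2-SVP raises the barrier, counted from the minimum at the reactant end of the path, by 9.5 kcal/mol.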